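Reading off the drawing, with the groups at the reacting atoms in view: `CS[C:6]([O:8][CH2:7][C:2](C(C)C)=[CH2:5])=[S:4]>>CS[C:6](=[O:8])[S:4][CH2:5][C:2](C(C)C)=[CH2:7]`. The step drawn here, read from left to right, is a [3,3] rearrangement of an O-allylic thiono compound to the S-allylic thiolo compound, drawn as one step. C6 bears a methylthio group and C2 bears an isopropyl group. The reactant has C6 as a thiocarbonyl carbon, with S4 as its double-bonded sulfur and O8 as its single-bonded oxygen. O8 carries the three-carbon allyl unit through C7, a methylene carbon, and that unit's double bond lies between C2 and the terminal methylene C5. The product has C6 as a carbonyl carbon, with O8 as its double-bonded oxygen and S4 as its single-bonded sulfur. S4 carries the same three carbons through C5, and their double bond lies between C2 and the terminal methylene C7. One bond is new on the product side: S4-C5, joining the sulfur that is doubly bonded in the reactant to the terminal alkene carbon. One bond is gone: O8-C7, the link from oxygen to the allyl unit. At C6, C6-O8 rises to a double bond and S4-C6 drops to a single bond. Within the allyl unit, C7-C2 rises to a double bond and C2-C5 drops to a single bond. Everything here is at B3LYP-D3(BJ)/def2-SVP in the gas phase, the geometries and harmonic frequencies too; the two reaction energies told here are taken between the reactant and the product, each at its lowest located minimum, as the product side's energy less the reactant side's; in this class one molecule becomes another. This step's reaction energy: -17.6 kcal/mol in electronic energy, -18.5 kcal/mol with zero-point energy; the correction is -0.9 kcal/mol. The correction is a change in zero-point energy, the energy that every vibration keeps even at absolute zero: as many molecules leave as entered, and what changes is how stiff the vibrations are. Over 14,077 computed steps of every class in which one molecule becomes another (up to 26 non-hydrogen atoms), the corrections centre on a median of 0.0 kcal/mol, with four in five between -0.9 kcal/mol and +1.8 kcal/mol; for any such step of a class not counted here the electronic reaction energy stands as the estimate; margin 1.8 kcal/mol. -0.8 kcal/mol is the median correction of 344 counted steps of this one class; four in five of them lie from -1.0 kcal/mol to -0.7 kcal/mol; the step told here stands inside that range. With the class known, take 0.8 kcal/mol off a further step's electronic reaction energy to get the one with zero-point energy, with a margin of 0.2 kcal/mol (how far that range reaches from its median); neither margin says how accurate a reaction energy is at this level: each measures the spread of the correction. This step by the coarser rule: -17.6 kcal/mol unchanged, against -18.5 kcal/mol from the calculation, a gap of 0.9 kcal/mol, inside that rule's margin of 1.8 kcal/mol. By the class's median, -17.6 kcal/mol less 0.8 kcal/mol, the estimate for this step is -18.4 kcal/mol: a gap of 0.1 kcal/mol to the computed -18.5 kcal/mol, inside the class's margin of 0.2 kcal/mol; on this step the class's rule is the closer of the two.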